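What can be read off the drawing alone? The reactant `N#CC[C@H:9]1[CH:1]=[CH:2][CH:8]=[CH:5]1` is a five-membered carbon ring. One ring atom, C9, is saturated: it bears the hydrogen H9 and a methylene group that ends in a cyano group. Its two ring neighbours are C1 and C5, and each of them is drawn with a double bond, to C2 and to C8. In the product `N#CC[C:9]1=[CH:1][CH:2]=[CH:8][CH2:5]1` the former H9 stands on C5, and the side chain now sits on a doubly bonded carbon. So H9-C9 breaks and H9-C5 forms. C9-C1 rises to a double bond, and so does C2-C8. C1-C2 drops to a single bond, and so does C8-C5.

What would one say with no number at hand? The forecaster reasoned that the hydrogen has only a short arc to travel across one edge of the ring. It reasoned that loss of the old bond to hydrogen and making of the new one are a single motion, so neither change should run in front of the other. The path was therefore expected to be one continuous stage with no intermediate. The forecaster pictured a hydrogen bridging the two carbons about evenly at the top, so the transition state should be central. The forecaster thought that the side chain would scarcely touch the diene, since a saturated carbon lies between them. The closeness of the two carbons in the ring should keep the climb within the range usual for such ring shifts, and the side chain was expected to add nothing to it.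

Before any of this can be tested, the conventions have to be known. For energies, barriers are counted from the minimum at the reactant end of the path; unless something else is named they are given in electronic energy, in the gas phase, at B3LYP-D3(BJ)/def2-SVP. For the bonds, the bond orders are of Wiberg's kind, in the IAO basis and the charges are IAO charges.

Where does H9 stand on the way up, and what has been paid there? In the calculation, at 27% of the stretch of the path in which the bonds change the electronic energy at B3LYP-D3(BJ)/def2-SVP in the gas phase is 19.0 kcal/mol above the minimum at the reactant end of the path, with H9-C5 at 1.57 Å (bond order 0.15), H9-C9 at 1.17 Å (0.72).

The next thing to know is the height of the top itself. The saddle point stands for a barrier of 26.0 kcal/mol in electronic energy above the minimum at the reactant end of the path at B3LYP-D3(BJ)/def2-SVP in the gas phase. Does a second functional with another basis tell something else? On the same geometry it yields a barrier of 26.5 kcal/mol in electronic energy above the minimum at the reactant end of the path at ωB97M-V/def2-TZVP//B3LYP-D3(BJ)/def2-SVP in the gas phase. On the height, the blind forecast of 26.0 kcal/mol for the barrier in electronic energy above the minimum at the reactant end of the path at B3LYP-D3(BJ)/def2-SVP in the gas phase was exactly right, which counts as a hit.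

And where along the stretch does that top lie? The transition state comes at 50% of the stretch of the path in which the bonds change. As to its position, the blind forecast that the transition state would be central holds: judged by how far the bond changes have come, the transition state is central.

Now look at the same two distances on the far side, with H9 over towards C5: at 73% of the stretch of the path in which the bonds change the electronic energy at B3LYP-D3(BJ)/def2-SVP in the gas phase is 18.6 kcal/mol above the minimum at the reactant end of the path, with H9-C5 at 1.17 Å (bond order 0.72), H9-C9 at 1.57 Å (0.15).

Which of the two bonds to H9 moves when? The midpoints are what can be asked for: H9-C9 is half changed at 49% of the stretch of the path in which the bonds change, and H9-C5 is half changed at 52% of that stretch. The sequence: the blind forecast that the two bonds would change together along the path is left without a verdict here.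

One question is left, the form of the profile from end to end. The forecast that the path would run in one stage holds: the path has a single stage.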